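A: Start with what the two paths share. The ring is `CC(C)C[C:6]1=[CH:2][CH:4]=[CH:9][C@@H:8]1[SiH3:1]`: five carbons, double bonds at C6-C2 and C4-C9, a silyl group bound through Si1 to C8, and an isobutyl group on C6.

B: Path 1 is drawn with the opposite mark at C8: `CC(C)C[C:6]1=[CH:2][CH:4]=[CH:9][C@H:8]1[SiH3:1]`. Are the labels the same?

A: The same labels on the same ring atoms; that structure is the mirror image, and either enantiomer can take either path. On both paths Si1-C8 breaks, and the silyl group crosses one ring bond to a neighbour of C8. C8 has two neighbours in the ring, C6 and C9. There the paths part.

B: Write out the fork.

A: Path 2 is `CC(C)C[C:6]1=[CH:2][CH:4]=[CH:9][C@@H:8]1[SiH3:1]>>CC(C)C[C@@:6]1([SiH3:1])[CH:2]=[CH:4][CH:9]=[CH:8]1`. Si1-C6 forms, and silicon ends on the carbon that carries the side chain, in `CC(C)CC1([SiH3])C=CC=C1`. Path 1 is `CC(C)C[C:6]1=[CH:2][CH:4]=[CH:9][C@H:8]1[SiH3:1]>>CC(C)C[C:6]1=[CH:8][C@H:9]([SiH3:1])[CH:4]=[CH:2]1`. Si1-C9 forms, and silicon ends on a ring carbon that keeps its hydrogen, in `CC(C)CC1=C[C@H]([SiH3])C=C1`.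

B: What distinguishes the two target carbons as drawn?

A: C6 holds the isobutyl group and no hydrogen; C9 holds one hydrogen. Each is a member of a double bond in the reactant.

B: Each path forms one bond to silicon and breaks one. What happens to the double bonds?

A: They shift round the ring. On path 2, C8-C9 and C2-C4 rise to double bonds, while C6-C2 and C4-C9 drop to single bonds. On path 1, C8-C6 and C4-C2 rise to double bonds, while C9-C4 and C2-C6 drop to single bonds. Both products keep the five-carbon ring and two double bonds.

B: Then the open questions are these. How do the two silicon-carbon distances stand at each saddle point? How high is each barrier from the common reactant? Does one path stand clear of the other? And how do the two products compare?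

A: Take path 2 and its pair of bonds to silicon, the one forming and the one breaking. Si1-C6 at the transition state of path 2, 2.16 Å, and Si1-C8, 2.15 Å, are about the same.

B: Path 1 has C9 in the place of C6.

A: Si1-C9 at the transition state of path 1, 2.14 Å, and Si1-C8, 2.15 Å, are about the same.

B: How far along the paths do those saddle points stand, and how do they compare?

A: Bond orders are Wiberg bond orders in the IAO basis, at B3LYP-D3(BJ)/def2-SVP. As for the place of the saddle point on each path, the transition state is central in both paths. Set side by side, the two paths are about the same in the Si1-C8 distance, the mean share of their change in bond order that the two forming and breaking bonds have made and the synchronicity, all at the transition state.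

B: Now the energies. What barrier does each path come to?

A: For all that comes next, the setting, unless another is named: electronic energy, ωB97M-V/def2-TZVP//B3LYP-D3(BJ)/def2-SVP, the gas phase, with a barrier measured from the reactant at its lowest located minimum. In the calculation, the barrier in electronic energy above the reactant at its lowest located minimum at ωB97M-V/def2-TZVP//B3LYP-D3(BJ)/def2-SVP in the gas phase on path 2, 13.6 kcal/mol, and that on path 1, 13.4 kcal/mol, are about the same.

B: What gap is that?

A: The barrier in electronic energy above the reactant at its lowest located minimum at ωB97M-V/def2-TZVP//B3LYP-D3(BJ)/def2-SVP in the gas phase of path 1 and that of path 2 lie 0.2 kcal/mol apart, which counts as about the same.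

B: Is there a verdict between them?

A: Path 1 and path 2 lie too close to name a winner.

B: Then the products. Path 2 places silicon and the side chain on C6. Path 1 leaves C6 with a double bond to C8 and places silicon on C9.

A: For those two products, the reaction energy in electronic energy between the reactant and the product, each at its lowest located minimum at ωB97M-V/def2-TZVP//B3LYP-D3(BJ)/def2-SVP in the gas phase on path 2, 3.5 kcal/mol, is higher than that on path 1, 0.0 kcal/mol.

B: One check remains. What do the barriers look like with the method that supplied the geometries?

A: Computed that way, the barrier in electronic energy above the reactant at its lowest located minimum at B3LYP-D3(BJ)/def2-SVP in the gas phase on path 2, 15.3 kcal/mol, and that on path 1, 14.7 kcal/mol, are about the same.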